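`COC(=O)[CH:8]=[N+:3]=[N-:4].c1cncc(C[C:1]#[CH:6])c1`

Five atoms make up the ring in which the bonds change: C8, N3, N4, C1 and C6. The step as drawn is `COC(=O)[CH:8]=[N+:3]=[N-:4].c1cncc(C[C:1]#[CH:6])c1>>COC(=O)[C@H:8]1[N:3]=[N:4][C:1](Cc2cccnc2)=[CH:6]1`. The step drawn here, read from left to right, is a 1,3-dipolar cycloaddition of a diazo compound to an alkyne.

I read the drawing the way I read any scheme, one partner at a time. In the diazo compound, C8 carries a hydrogen and the methyl ester group, and the chain runs on from C8 through N3 to the terminal N4, with a formal plus charge on N3 and a formal minus charge on N4. In the alkyne, C6 is the terminal carbon with its hydrogen, and C1 is the inner carbon, which carries the methylene group that links to the pyridine ring.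

Now walk round the ring in the product: C8 to N3, N3 to N4, N4 to C1, C1 to C6, and C6 back to C8. Two bonds form. C8-C6 joins the carbon of the diazo compound to the terminal alkyne carbon, and N4-C1 joins the terminal nitrogen to the inner alkyne carbon. C8-N3 drops to a single bond. C1 and C6, triple-bonded in the alkyne, stand double-bonded in the ring. N3 and N4 are drawn with a double bond on both sides of the arrow. The product as drawn carries no formal charges, and C8 now has four neighbours. The ester group and the pyridine ring stay as they are in the drawing.

Here the level is B3LYP-D3(BJ)/def2-SVP in the gas phase, energies are told in electronic energy and a barrier is measured from the complex of the two partners, save where something else is named. By bond order is meant the Wiberg bond order in the IAO basis. The path runs in one stage.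

The atom pairs to watch are C8 with C6 and N4 with C1. At 24% of the stretch of the path in which the bonds change, the electronic energy at B3LYP-D3(BJ)/def2-SVP in the gas phase is 20.5 kcal/mol above the complex of the two partners, with C8-C6 at 2.30 Å (bond order 0.22), N4-C1 at 2.34 Å (0.19).

Where does the transition state lie? The transition state comes at 33% of the stretch of the path in which the bonds change.

How high is the climb? The calculation gives a barrier that comes to 21.8 kcal/mol above the complex of the two partners, in electronic energy at B3LYP-D3(BJ)/def2-SVP in the gas phase. Beside it stands a barrier that comes to 24.5 kcal/mol above the complex of the two partners, in electronic energy at ωB97M-V/def2-TZVP//B3LYP-D3(BJ)/def2-SVP in the gas phase.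

How far have the bond changes come at that saddle point? Judged by how far the bond changes have come at the transition state, 29% on average (under 40% early, over 60% late), the transition state is early; the per cent of the stretch says where it lies on the way, which is another measure.

Then look at C8-C6 and N4-C1 once more. At 99% of the stretch of the path in which the bonds change, the electronic energy at B3LYP-D3(BJ)/def2-SVP in the gas phase is 31.9 kcal/mol below the complex of the two partners, with C8-C6 at 1.54 Å (bond order 0.99), N4-C1 at 1.54 Å (0.99).

Note that the point at 99% of that stretch is not the path's end: its energy stands 6.6 kcal/mol above the minimum at the product end of the path. Over the step as drawn, the calculation finds a reaction energy that comes to -38.5 kcal/mol between the minima at the two ends of the path, in electronic energy at B3LYP-D3(BJ)/def2-SVP in the gas phase.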